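Start with what hangs on the reacting atoms in `C[C@:9](N)([OH:3])[CH2:4][C:6]#N`. C9 is a fully substituted carbon: it bears a methyl group, an amino group, the hydroxyl oxygen O3 and the methylene carbon C4. C4 in turn bears the cyano carbon C6, which is triply bonded to its nitrogen. The products are `[CH2:4]=[C:9](C)N` and `N#[C:6][OH:3]`. To get there, C9-O3 breaks, C4-C6 breaks and O3-C6 forms, while C9-C4 rises to a double bond. O3 keeps its hydrogen throughout. The four reacting atoms C9, O3, C6 and C4 form a ring of four atoms at the transition state, so the hydroxyl group and the cyano group bond to each other as they leave the C9-C4 link.

What would one make of this from the structures alone? The forecaster reasoned that an even, all-at-once exchange in such a small ring should have no good orbital route, so the molecule would look for an uneven one. It pictured the amino nitrogen supporting positive charge on C9 as the oxygen pulls away. The freed oxygen was expected to attack the cyano carbon next. The forecaster argued that C4-C6 would let go only once O3 had a firm grip on C6, since the electrons left on C4 would need the charged C9 to receive them. From this it expected O3-C6 to change ahead of C4-C6, with the path running in two stages over one saddle point. The forecaster judged the products to be less stable than the reactant, so it expected a late transition state. It also expected a high barrier, reasoning that charge separation would go unsupported in the gas phase and that the cyano carbon would accept a hydroxyl oxygen reluctantly.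

Now to the computed path, with two conventions stated up front. For the energies, the level is B3LYP-D3(BJ)/def2-SVP in the gas phase and the energies are given in electronic energy, unless something else is named; a barrier is counted from the minimum at the reactant end of the path. For the bonding, by bond order is meant the Wiberg bond order in the IAO basis, by charge the IAO charge.

The place to look is the top of the climb, and there the thing to check is how the oxygen is shared between its old carbon and its new one, and what grip C4 still has on the cyano carbon. In the calculation, 39% into the stretch of the path in which the bonds change, the electronic energy at B3LYP-D3(BJ)/def2-SVP in the gas phase stands at 60.9 kcal/mol above the minimum at the reactant end of the path; O3-C6 is 1.63 Å long (bond order 0.58), C4-C6 is 1.55 Å long (0.89), C9-O3 is 2.10 Å long (0.28). On the location of the saddle point: the blind forecast that the transition state would be late does not hold: judged by how far the bond changes have come, the transition state is central.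

Past the top, attention moves to the methylene carbon and the cyano group it has yet to release. Further on, 75% into the stretch of the path in which the bonds change, the electronic energy at B3LYP-D3(BJ)/def2-SVP in the gas phase stands at 49.7 kcal/mol above the minimum at the reactant end of the path; O3-C6 is 1.37 Å long (bond order 0.98), C4-C6 is 1.83 Å long (0.51), C9-O3 is 2.58 Å long (0.04). As for the sequence of these two bonds, the blind forecast that O3-C6 would change before C4-C6 along the path holds: along the path O3-C6 changes before C4-C6. Along the path C9-O3 changes before C4-C6. The blind forecast that the path would run in two stages holds: the path runs in two stages through a single transition state, with no minimum between them.

That leaves the height of the climb. The path's own level yields a barrier of 60.9 kcal/mol in electronic energy above the minimum at the reactant end of the path at B3LYP-D3(BJ)/def2-SVP in the gas phase. Single-point energies on the same geometries put it at a barrier of 65.9 kcal/mol in electronic energy above the minimum at the reactant end of the path at ωB97M-V/def2-TZVP//B3LYP-D3(BJ)/def2-SVP in the gas phase. Regarding the number, the blind forecast of 55.0 kcal/mol for the barrier in electronic energy above the minimum at the reactant end of the path at B3LYP-D3(BJ)/def2-SVP in the gas phase was 5.9 kcal/mol too low.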